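`CC(=O)/[CH:3]=[N+:5](/C)[O-:7].CCOC(=O)C[C:8]#[CH:2]`

What does exchanging the group on the alkyne do to the barrier and to the transition state of this cycloaddition?

Both reactions keep the same partner, `CC(=O)/[CH:3]=[N+:5](/C)[O-:7]`, and the same terminal triple bond, C8-C2. The bond changes as drawn are also common to both, as in the ethoxycarbonyl member: `CC(=O)/[CH:3]=[N+:5](/C)[O-:7].CCOC(=O)C[C:8]#[CH:2]>>CCOC(=O)C[C:8]1=[CH:2][O:7][N:5](C)[C@@H:3]1C(C)=O`. In each reaction, C3-C8 and O7-C2 form and C3-N5 drops to a single bond. The new ring closes over C3, N5, O7, C2 and C8, and it carries the varied group on C8.

The alkyne of the other member is `COC(=O)CC[C:8]#[CH:2]`. The change therefore stands on C8, an atom that gains a bond, yet the atom attached directly to C8 is a methylene carbon in both members. In the ethoxycarbonyl member, the ester carbonyl stands on that methylene carbon, and the ester is an ethyl ester. In the (methoxycarbonyl)methyl member, a second methylene group lies between them, and the ester is a methyl ester.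

Two questions are open. How high is the barrier in each member? And how does the bond at the substituted carbon, C3-C8, stand against O7-C2, the bond at the unsubstituted end of the alkyne?

To begin with the barrier, unless something else is named, barriers are counted from the separated molecules and given in electronic energy, in the gas phase, at ωB97M-V/def2-TZVP//B3LYP-D3(BJ)/def2-SVP. For this pair, from the (methoxycarbonyl)methyl member to the ethoxycarbonyl member the barrier in electronic energy above the separated molecules at ωB97M-V/def2-TZVP//B3LYP-D3(BJ)/def2-SVP in the gas phase goes down by 1.8 kcal/mol, from 10.2 kcal/mol to 8.4 kcal/mol.

Now the transition states. In each one, the reacting atoms form a ring of five atoms, and the non-reacting carbonyl group on C3 is s-trans. For the bonds themselves, bond orders are Wiberg bond orders in the IAO basis, at B3LYP-D3(BJ)/def2-SVP. C3-C8 is the bond that reaches the carbon bearing the varied group, and the bond to compare it with is O7-C2. How far has each come? O7-C2 and C3-C8 are about equally far along at the transition state of the ethoxycarbonyl member. Likewise, at the transition state of the (methoxycarbonyl)methyl member, O7-C2 and C3-C8 are about equally far along. Set side by side, the two members are about the same in the mean share of their change in bond order that the two forming bonds have made, the share of its change in bond order that C3-C8 has made, the share of its change in bond order that O7-C2 has made and the synchronicity, all at the transition state.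

Where on the path do these saddle points stand? The transition state is early in both members.

The step ends in the ring drawn as `CCOC(=O)C[C:8]1=[CH:2][O:7][N:5](C)[C@@H:3]1C(C)=O` for the ethoxycarbonyl member, with a double bond between C8 and C2. How much energy separates each product from its reactants? The reaction energy in electronic energy between the separate, relaxed molecules of the two sides at ωB97M-V/def2-TZVP//B3LYP-D3(BJ)/def2-SVP in the gas phase for the (methoxycarbonyl)methyl member, -51.0 kcal/mol, is higher than that for the ethoxycarbonyl member, -53.1 kcal/mol.

How far does the effect on the barrier hang on the method? The calculation also assigns a 3.8 kcal/mol barrier in electronic energy above the separated molecules at B3LYP-D3(BJ)/def2-SVP in the gas phase for the ethoxycarbonyl member, beside a 4.8 kcal/mol barrier in electronic energy above the separated molecules at B3LYP-D3(BJ)/def2-SVP in the gas phase for the (methoxycarbonyl)methyl member.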